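Which bonds have to be made and broken in `C[S@@:9](=[N:6]C(=O)c1ccco1)[C:2](C)(C)[CH3:3]>>C[S:9][NH:6]C(=O)c1ccco1.C[C:2](C)=[CH2:3]`? The step drawn here, read from left to right, is a syn elimination of a sulfilimine over five centres, the nitrogen taking the beta hydrogen, giving an alkene and a sulfenamide. You need one new bond, H3-N6, and two breaks, H3-C3 and C2-S9. What do you find at the sulfur of the reactant? S9 is drawn as a stereocentre and carries a methyl group, C2 and, through a double bond, N6. What sits on N6? A carbonyl group, whose carbon is bonded to a furan ring at the ring carbon next to the ring oxygen. Now look at the other side of S9: C2 bears two methyl groups besides C3, and C3 is itself a methyl group, the one that holds H3. H3 passes from C3 to N6, and C3-C2 rises to a double bond. What comes off? You get two molecules. One is the sulfenamide `C[S:9][NH:6]C(=O)c1ccco1`, where N6 carries the former H3 and the sulfur-nitrogen bond is drawn single. The other is the alkene `[CH2:3]=[C:2](C)C`, with a methylene end at C3.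

A solvent model enters by single points alone, on the geometries optimised in the gas phase; the level is B3LYP-D3(BJ)/def2-SVP throughout, and the kind of energy is electronic; as its zero a barrier has the reactant at its lowest located minimum. This step's barrier is 19.7 kcal/mol in the gas phase and 21.9 kcal/mol in a conductor-like polarizable continuum model of acetonitrile: the change of medium shifts the barrier by +2.2 kcal/mol. Across the 75 steps counted in this class, the shifts centre on a median of +3.2 kcal/mol, with eight of ten inside +1.2 kcal/mol to +4.6 kcal/mol; this step belongs to those counted and lies within that span. When a further step of the class is taken up, add 3.2 kcal/mol to its barrier in the gas phase to estimate the one in the conductor-like model of acetonitrile; that estimate has a margin of 2.0 kcal/mol, the farthest that the span runs from its median; no error of a continuum model is in that margin, only the spread of the shift; at 2.0 kcal/mol the margin is over half of the median's 3.2 kcal/mol: the rule says which way the barrier shifts rather than how far. For the step at hand, 19.7 kcal/mol plus 3.2 kcal/mol gives 22.9 kcal/mol; the barrier computed in the conductor-like model of acetonitrile is 21.9 kcal/mol, so that 1.0 kcal/mol lies between the two, inside the margin; had nothing been added, 2.2 kcal/mol would lie between the two. B3LYP-D3(BJ)/def2-SVP puts this step's gas-phase barrier too low: on the same geometries ωB97M-V/def2-TZVP gives 32.1 kcal/mol.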